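`O=[C:3]=[CH:1]Cl.ClC=[C:8]=[O:4]`

Which bonds have to be made and which broken among C1, C3, C8 and O4 in `O=[C:3]=[CH:1]Cl.ClC=[C:8]=[O:4]>>O=[C:3]1[C@@H:1](Cl)/[C:8](=C\Cl)[O:4]1`?

The step drawn here, read from left to right, is a [2+2] cycloaddition of two ketenes to a 4-alkylidene beta-lactone (the diketene type).

What stands on each side? On the left are two molecules of one compound, chloroketene. The labels tell them apart: `O=[C:3]=[CH:1]Cl` supplies C1 and C3, and `ClC=[C:8]=[O:4]` supplies C8 and O4. On the right is one molecule, `O=[C:3]1[C@@H:1](Cl)/[C:8](=C\Cl)[O:4]1`, which contains a four-membered ring.

Which bonds are new? C1-C8 forms, joining the chlorine-bearing carbon of one ketene to the central carbon of the other. C3-O4 forms, joining the central carbon of the C1 ketene to the oxygen of the C8 ketene.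

Which bonds are gone? C1-C3 drops to a single bond, C8-O4 drops to a single bond, and no bond is lost entirely.

What sits at the reacting atoms? C1, which bears a chlorine, is a stereocentre in the product, drawn in one configuration. The other chlorine stands on the carbon outside the ring, double-bonded to C8, and that double bond is drawn with one geometry.

Everything here is at B3LYP-D3(BJ)/def2-SVP in the gas phase, the geometries and harmonic frequencies too; throughout this class two molecules become one; both reaction energies are taken between the separate, relaxed molecules of the two sides, the reactant side's energy being taken off the product side's. This step's reaction energy: -37.3 kcal/mol in electronic energy, -33.1 kcal/mol with zero-point energy; the correction is +4.2 kcal/mol. Joining two molecules into one turns part of their free motion into vibrations; each vibration holds zero-point energy even at absolute zero, and the product side carries more of that energy. For the 22,029 computed steps of whatever class in which two molecules become one, the largest with 28 non-hydrogen atoms, the corrections centre on a median of +4.5 kcal/mol, with four in five between +3.4 kcal/mol and +5.6 kcal/mol; so a step of no known class is estimated by its electronic reaction energy plus 4.5 kcal/mol, with 1.1 kcal/mol as the margin. That margin comes from the classes counted, most of them cycloadditions, and holds less often outside them. Within the class, over 134 counted steps, the correction has its median at +4.1 kcal/mol; +3.8 kcal/mol to +4.7 kcal/mol holds four of five; this step lies inside that range. With the class known, add 4.1 kcal/mol to a further step's electronic reaction energy to get the one with zero-point energy, with a margin of 0.6 kcal/mol, as far as that range reaches from the median; the margins told here describe the correction's spread, not the reaction energy's accuracy. On this step, by the count of molecules alone, -37.3 kcal/mol plus 4.5 kcal/mol gives -32.8 kcal/mol, 0.3 kcal/mol from the computed -33.1 kcal/mol: inside the count's margin of 1.1 kcal/mol. The class's rule, worked likewise: -37.3 kcal/mol plus 4.1 kcal/mol gives -33.2 kcal/mol, 0.1 kcal/mol from the computed -33.1 kcal/mol, inside the class's margin of 0.6 kcal/mol; the nearer estimate is the class's.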